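`C/[N:5]=[N+:9](\C)[N-:7]C(=O)C(F)(F)F.FC(F)(F)[C:8]#[CH:2]>>C[N:5]1[N:9](C)[N:7](C(=O)C(F)(F)F)[C:8](C(F)(F)F)=[CH:2]1`

`COC(=O)[N-:7]/[N+:9](C)=[N:5]/C.FC(F)(F)[C:8]#[CH:2]>>COC(=O)[N:7]1[N:9](C)[N:5](C)[CH:2]=[C:8]1C(F)(F)F`

As drawn, from left to right, either reaction is a 1,3-dipolar cycloaddition of an azimine to an alkyne.

The single change between the two structures lies on N7: the trifluoroacetyl member bears a trifluoroacetyl group on that nitrogen, and the methoxycarbonyl member bears a methoxycarbonyl group. Each group is joined to N7 through its carbonyl carbon, which carries a trifluoromethyl group in the trifluoroacetyl member and a methoxy group in the methoxycarbonyl member. The rest of the two drawings is shared. The azimine is an open chain of three nitrogen atoms, N5, N9 and N7. N5 carries a methyl group and is double-bonded to N9; N9 carries a second methyl group and the formal positive charge; N7 carries the formal negative charge. The partner is a terminal alkyne: C2 bears a hydrogen atom, and C8 bears a trifluoromethyl group. In both reactions two bonds form, N5-C2 and N7-C8, and no bond breaks. N5-N9 drops to a single bond, and C2-C8, a triple bond in the alkyne, is a double bond in the product. The changed group stands directly on a reacting atom: N7 is the end of the azimine chain that takes the new bond to C8. Each product is a neutral five-membered ring of three adjacent nitrogen atoms and two carbon atoms, with methyl groups on N5 and N9, the varied group on N7 and the trifluoromethyl group on C8.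

A barrier means, for both members, the height above the separated molecules; at 1.0 kcal/mol or less a gap counts as too close to call; the geometries come from the gas phase for both media; the numbers compared are electronic energies at B3LYP-D3(BJ)/def2-SVP.

In the gas phase one finds a barrier of 5.1 kcal/mol for the trifluoroacetyl member and of 3.8 kcal/mol for the methoxycarbonyl member, a gap of 1.3 kcal/mol with the methoxycarbonyl member as the lower.

The barriers in a conductor-like polarizable continuum model of toluene are 7.3 kcal/mol for the trifluoroacetyl member and 6.0 kcal/mol for the methoxycarbonyl member: the two lie 1.3 kcal/mol apart, and the methoxycarbonyl member has the lower barrier.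

Set against the gas phase, the conductor-like model of toluene moves the trifluoroacetyl member's barrier by +2.2 kcal/mol and the methoxycarbonyl member's by +2.2 kcal/mol; the gap, the methoxycarbonyl member's barrier less the trifluoroacetyl member's, stays at -1.3 kcal/mol: unchanged to the tenth.

Among 532 counted pairs that 359 reactions of the class form, the sizes of the moves have these medians: 2.0 kcal/mol for a barrier, 0.6 kcal/mol for a gap; for eight of ten gaps the move is 1.2 kcal/mol or less; counted over the 355 pairs whose gap is called in the gas phase: the same order in the conductor-like model of toluene in 325, the other order in 2, too close to call in 28; this pair is one of those counted.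

With a further pair of the class in view, what the gap is in the gas phase serves as the estimate in the conductor-like model of toluene, and eight of ten stay within 1.2 kcal/mol of that; a barrier by itself moves by 2.0 kcal/mol in the median, at least twice as far as a gap (0.6 kcal/mol); these numbers are on the change of medium alone, not on how true the continuum model is.

This pair's own move of the gap, 0.0 kcal/mol, lies within the 1.2 kcal/mol that covers eight cases of ten; and the order stands: the lower barrier is the methoxycarbonyl member's in the gas phase and in the conductor-like model of toluene.

How often such an estimate holds was counted on some computed cases of the class; for further cases it may hold less often.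

On the same geometries the more reliable ωB97M-V/def2-TZVP gives gas-phase barriers of 10.9 kcal/mol for the trifluoroacetyl member and 10.8 kcal/mol for the methoxycarbonyl member. By those values the two barriers are too close to rank. In toluene, by the same solvent shifts as above, they become 13.1 kcal/mol for the trifluoroacetyl member and 13.0 kcal/mol for the methoxycarbonyl member, so there the two barriers are too close to rank.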